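In `C/[C:3]([CH-:1][N+:8]#[C:7]c1cc(F)cc(F)c1)=[N:6]\C1CC1>>C[c:3]1[cH:1][n:8][c:7](-c2cc(F)cc(F)c2)[n:6]1C1CC1`, five atoms make up the reacting chain, read from N6 through C3, C1 and N8 to C7. N6 carries a cyclopropyl group and is joined to C3 by a double bond as drawn. C3 carries a methyl group. C1 carries one hydrogen and the formal negative charge. N8 bears the formal positive charge and is triply bonded to C7, and C7 carries a difluorophenyl ring. The bond C7-N6 forms and joins the two ends of this chain, and no bond is drawn as breaking. The structure on the right of the arrow has a five-membered ring. As drawn, from left to right, this step is a ring closure of a C-imidoyl nitrile ylide to an imidazole.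

What, then, is the barrier to this step? From which point on the energy surface is it counted? How far does the figure move when the level of theory changes, and how far when the medium changes?

The setting, unless another is named: electronic energy, ωB97M-V/def2-TZVP//B3LYP-D3(BJ)/def2-SVP, the gas phase, with a barrier measured from the reactant at its lowest located minimum. Counted that way, the calculation arrives at a 1.8 kcal/mol barrier at ωB97M-V/def2-TZVP//B3LYP-D3(BJ)/def2-SVP in the gas phase, in electronic energy, above the reactant at its lowest located minimum. The path also has an end of its own on the reactant side, a minimum that can serve as a separate starting point. The saddle point then has a 1.8 kcal/mol barrier at ωB97M-V/def2-TZVP//B3LYP-D3(BJ)/def2-SVP in the gas phase, in electronic energy, above the minimum at the reactant end of the path.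

The next variable is the level of theory, with the geometries held as they are. On the geometries optimised at B3LYP-D3(BJ)/def2-SVP, the saddle point's and those of the minima on both sides, the barrier in electronic energy above the reactant at its lowest located minimum in the gas phase comes to 2.1 kcal/mol at B3LYP-D3(BJ)/def2-SVP, 3.3 kcal/mol at M06-2X/def2-TZVP, 2.2 kcal/mol at PBE0-D3(BJ)/def2-SVP, 2.2 kcal/mol at ωB97X-D/def2-SVP and 1.8 kcal/mol at ωB97M-V/def2-TZVP. Each of these values can also be set against the level that produced the geometries. Going from B3LYP-D3(BJ)/def2-SVP to M06-2X/def2-TZVP//B3LYP-D3(BJ)/def2-SVP, in electronic energy in the gas phase, raises the barrier, counted from the reactant at its lowest located minimum, by 1.2 kcal/mol. Next, going from B3LYP-D3(BJ)/def2-SVP to PBE0-D3(BJ)/def2-SVP//B3LYP-D3(BJ)/def2-SVP, in electronic energy in the gas phase, moves the barrier, counted from the reactant at its lowest located minimum, by 0.1 kcal/mol: the two values count as about the same. Beside that, going from B3LYP-D3(BJ)/def2-SVP to ωB97X-D/def2-SVP//B3LYP-D3(BJ)/def2-SVP, in electronic energy in the gas phase, moves the barrier, counted from the reactant at its lowest located minimum, by 0.1 kcal/mol: the two values count as about the same.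

The last variable is the medium, and two solvents enter, each through two continuum models. With the first solvent, at B3LYP-D3(BJ)/def2-SVP, in electronic energy, a conductor-like polarizable continuum model of acetonitrile in place of the gas phase moves the barrier, counted from the reactant at its lowest located minimum, by 0.5 kcal/mol: the two values count as about the same. Its second model belongs beside that: at B3LYP-D3(BJ)/def2-SVP, in electronic energy, the SMD (solvation model based on density) continuum model of acetonitrile in place of the gas phase moves the barrier, counted from the reactant at its lowest located minimum, by 0.6 kcal/mol: the two values count as about the same. With the other solvent, at B3LYP-D3(BJ)/def2-SVP, in electronic energy, a conductor-like polarizable continuum model of toluene in place of the gas phase moves the barrier, counted from the reactant at its lowest located minimum, by 0.2 kcal/mol: the two values count as about the same. Here too the second model comes next: at B3LYP-D3(BJ)/def2-SVP, in electronic energy, the SMD (solvation model based on density) continuum model of toluene in place of the gas phase moves the barrier, counted from the reactant at its lowest located minimum, by 0.5 kcal/mol: the two values count as about the same.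

Where does the step lead, once the ring has closed? The step has a reaction energy of -66.0 kcal/mol at ωB97M-V/def2-TZVP//B3LYP-D3(BJ)/def2-SVP in the gas phase, in electronic energy, between the minima at the two ends of the path. The geometry's own level gives a reaction energy of -58.5 kcal/mol at B3LYP-D3(BJ)/def2-SVP in the gas phase, in electronic energy, between the minima at the two ends of the path.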